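`[Pd:2]<-1(<-[P:1](c2ccccc2)(c2ccccc2)c2ccccc2)([c:4]2ccc(C(=O)N/N=C(\C)c3ccc(cc3)-n3cccc3)cc2)(<-[CH:6](=[CH2:5]1)C(OC)=O)[Br:3]`

Start with the groups next to the metal: Pd2 holds an aryl ring through C4, the alkene C5-C6 with a methyl ester on C6, and the atoms P1 and Br3. You asked what this step does, and here it is: `[Pd:2]<-1(<-[P:1](c2ccccc2)(c2ccccc2)c2ccccc2)([c:4]2ccc(C(=O)N/N=C(\C)c3ccc(cc3)-n3cccc3)cc2)(<-[CH:6](=[CH2:5]1)C(OC)=O)[Br:3]>>[Pd:2]<-1<-2([Br:3])([C@H:6]([CH2:5][c:4]32[cH]1cc(C(N/N=C(\C)c1ccc(cc1)-n1cccc1)=O)cc3)C(=O)OC)<-[P:1](c1ccccc1)(c1ccccc1)c1ccccc1`. What happens here is the shift of an aryl carbon from palladium to a bound alkene. The ligands of Pd2 at the start include triphenylphosphine and bromide. OrbMol v2 (a neural network potential) supplied energies and geometries. Further out, the aryl ring bears a hydrazide whose imine carbon carries a methyl group and a phenyl ring with a pyrrole on it. As drawn, C4-C5 forms, Pd2-C5 breaks, C5-C6 drops from a double to a single bond and Pd2-C4 loosens. In the end drawing, C5 links C4 to C6, and C6 is bonded to Pd2 and still carries the ester. Arrows in the drawing mark ligand atoms that lend electrons to the metal, and neighbouring carbons with arrows are held side-on as one unit.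

The drawing leaves some questions open. What lies across Pd2 from what? On Pd2, C4 lies opposite Br3 at the start and C6 opposite P1 at the end, and no rearranged form was calculated. Where does the alkene begin? The alkene starts near the plane of the other ligands, so no turn from an upright form is in the barrier. What holds the aryl ring at the finish? At the end the ring that moved is held side-on by Pd2, through C4 and a neighbouring carbon, drawn as two arrows.

Now the shape at the three points. How far along is the new bond at the top? C4-C5 reads 1.98 Å at the top, against 2.68 Å at the outset and 1.52 Å at the finish. What happens to the bonds from the metal to the carbons involved? At the outset Pd2-C4 is 2.01 Å, at the top 2.10 Å. At the outset Pd2-C5 is 2.35 Å, at the top 2.31 Å, at the finish 2.72 Å. At the top Pd2-C6 is 2.11 Å, at the finish 2.07 Å. And the link between the alkene carbons? C6-C5 runs from 1.35 Å at the outset to 1.42 Å at the top and to 1.52 Å at the finish. Do P1 and Br3 stay on the metal? At the outset Pd2-P1 is 2.28 Å, at the top 2.33 Å, at the finish 2.40 Å. Pd2-Br3 runs from 2.54 Å through 2.47 Å at the top to 2.44 Å. OrbMol v2 imitates ωB97M-V/def2-TZVPD; a small network taught at that level on similar steps corrected the electronic energies.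

Now to the energies. Counting starts at the first minimum, in gas-phase electronic energy, unless noted. The step has to climb an activation barrier of 11.1 kcal/mol in electronic energy. The path was followed from a single starting conformer. The same climb comes to 12.3 kcal/mol as the free energy of activation at 298 K and one atmosphere (low modes after Grimme). Thermal terms stem from the potential without the correction. The end lies 10.7 kcal/mol below the start in electronic energy, and in free energy at 298 K the end lies at -8.9 kcal/mol against the start. The step also has a barrier of 21.8 kcal/mol in electronic energy for the way back. Just this step of the cycle was calculated.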